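`C[C:1](=O)[O:5][C:3]1(C)N[CH:4]1C`

In the reactant, C3 is a ring carbon that carries a methyl group and the ester oxygen O5, and its neighbour C4 carries a methyl group and one hydrogen; both are bonded to a nitrogen that bears one hydrogen, which closes a three-membered ring. O5 links C3 to the acetyl carbon C1, which holds a methyl group and a carbonyl oxygen. The step as drawn is `C[C:1](=O)[O:5][C:3]1(C)N[CH:4]1C>>C[C:1](=O)[CH:4](C)N[C:3](C)=[O:5]`. A class here gathers steps in which the same bonds change; in this step a carbon-carbon bond forms, a carbon-carbon bond breaks, a carbon-oxygen bond breaks and a carbon-oxygen single bond becomes a double bond; its fellow members are steps that start from one molecule, from two public data sets, recomputed here. For the class it counts which bonds change and which of them share an atom, nothing else in the molecule; no member has more than 10 non-hydrogen atoms. The acetyl group passes from oxygen to carbon: C1-O5 breaks, and C4-C1 forms as a new bond. C3-C4 breaks, which opens the three-membered ring at its carbon-carbon edge. C3-O5 rises to a double bond. At the saddle point the reacting atoms C1, O5, C3 and C4 form a ring of four atoms. What is new in the product is an amide at C3, with O5 as its carbonyl oxygen, and a ketone at C1, whose carbon is now attached to C4 in an open chain. Geometries from B3LYP-D3(BJ)/def2-SVP; on them electronic energies in the gas phase, barriers from the minimum at the reactant end of the path. This step's barrier is 65.6 kcal/mol at B3LYP/def2-SVP and 63.5 kcal/mol at B3LYP-D3(BJ)/def2-SVP: it moves by -2.1 kcal/mol. Eight of ten of the 107 steps of its class computed alike show a move between -2.2 kcal/mol and -0.3 kcal/mol, with a median of -1.2 kcal/mol: this step lies inside that span. For a next step of this class computed alike, add the class's median to its barrier at B3LYP/def2-SVP and allow 1.0 kcal/mol either way for the barrier at B3LYP-D3(BJ)/def2-SVP: in the class itself that held for eight of ten or more of the steps. With nothing added this step's barriers at B3LYP/def2-SVP and at B3LYP-D3(BJ)/def2-SVP lie 2.1 kcal/mol apart; with the median added the sum reads 64.4 kcal/mol and misses by 0.9 kcal/mol: within the allowance. This step is one of the 107 steps counted.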